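Diazomethane, `C=[N+]=[N-]`, adds across the carbon-carbon double bond of an alkene in both reactions, and the product is a five-membered ring holding a nitrogen-nitrogen double bond. The labelled reaction of the boron compound is `[CH2:1]=[N+:4]=[N-:6].COB(OC)/[CH:3]=[CH:8]/C>>COB(OC)[C@@H:3]1[CH2:1][N:4]=[N:6][C@H:8]1C`. The diazo carbon C1 joins C3 of the alkene, and the terminal nitrogen N6 joins C8. C1-C3 and N6-C8 form, C1-N4 drops to a single bond, and C3-C8 drops to a single bond. C8 carries a methyl group in both members. The one change sits on C3: the alkene `C/C=C/B(OC)OC` of the dimethoxyboryl member has a dimethoxyboryl group there, and the alkene `C/C=C/C` of the methyl member has a second methyl group. The varied group stands directly on an atom that gains a bond.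

The forecaster reasoned that diazomethane would act as a nucleophilic dipole, with its occupied orbital meeting the empty orbital of the alkene. It reasoned that the two methyl groups of the plain alkene would leave that empty orbital high-lying. The forecaster expected the boron group to conjugate with the alkene and to lower its empty orbital. The forecaster mistakenly held that this orbital should also gather its coefficient on C3, the carbon that would accept C1, whereas a π-accepting boryl group puts the larger coefficient on the far carbon, C8. The forecaster assumed that the boryl group would add no penalty during the approach of the dipole. The forecaster concluded that the dimethoxyboryl member would have the lower barrier. The damping of boron by its two oxygens should limit the size of the gap.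

What follows is electronic energy at ωB97M-V/def2-TZVP on geometries from B3LYP-D3(BJ)/def2-SVP in the gas phase wherever nothing else is named, with each barrier counted from the separated molecules. The blind forecast that the dimethoxyboryl member would have the lower barrier holds: the barrier in electronic energy above the separated molecules at ωB97M-V/def2-TZVP//B3LYP-D3(BJ)/def2-SVP in the gas phase for the methyl member, 19.0 kcal/mol, is higher than that for the dimethoxyboryl member, 14.5 kcal/mol. For the size of the gap, the blind forecast of 4.0 kcal/mol for the gap by which the dimethoxyboryl member would lie below the other, both barriers taken in electronic energy above the separated molecules at ωB97M-V/def2-TZVP//B3LYP-D3(BJ)/def2-SVP in the gas phase, came out 0.5 kcal/mol too small, which counts as a hit. Read from one member to the other, the barrier in electronic energy above the separated molecules at ωB97M-V/def2-TZVP//B3LYP-D3(BJ)/def2-SVP in the gas phase of the dimethoxyboryl member lies 4.5 kcal/mol below that of the methyl member.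

The next question concerns the transition states, where the reacting atoms form a ring of five atoms in each member. The bond orders are of Wiberg's kind, in the IAO basis, at B3LYP-D3(BJ)/def2-SVP. The transition state is early in both members. The varied group stands on C3, and the bond to ask about is C1-C3. The two members are about the same in the mean share of their change in bond order that the two forming bonds have made and the share of its change in bond order that C1-C3 has made, all at the transition state. The other new bond is N6-C8, on the carbon bearing the methyl group common to both members. The share of its change in bond order that N6-C8 has made at the transition state of the methyl member, 30%, is smaller than that at the transition state of the dimethoxyboryl member, 36%. How evenly do the two forming bonds change? The optimised structures show a synchronicity of 0.91 at the transition state of the methyl member and a synchronicity of 0.96 at the transition state of the dimethoxyboryl member.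

Where the step ends comes next, with the five-membered ring closed in each member. The reaction energy in electronic energy between the separate, relaxed molecules of the two sides at ωB97M-V/def2-TZVP//B3LYP-D3(BJ)/def2-SVP in the gas phase for the methyl member, -38.8 kcal/mol, and that for the dimethoxyboryl member, -37.9 kcal/mol, are about the same. A final comparison takes the barriers again: the barrier in electronic energy above the separated molecules at B3LYP-D3(BJ)/def2-SVP in the gas phase for the dimethoxyboryl member, 11.2 kcal/mol, is lower than that for the methyl member, 15.4 kcal/mol.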